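The forecaster saw only the drawing of this step, the bonds that change, the level and the medium, and none of the calculation's numbers. The drawing is this: `C[Si](C)(C)O[C:3]1=[CH:11][CH2:9][CH:7]=[C:10](C)[CH2:5]1>>C[Si](C)(C)O[c:3]1[cH:11][cH:9][cH:7][c:10](C)[cH:5]1.[H][H]`. As drawn, from left to right, this step is a loss of dihydrogen from a cyclohexa-1,4-diene to an arene.

The ring has six carbons. Going round it, the atoms run C3, C11, C9, C7, C10, C5 and back to C3. C3 carries the trimethylsilyloxy group and C10 carries the methyl group. C3-C11 and C7-C10 are the double bonds as drawn. C9 and C5 are the two saturated ring carbons, and they stand opposite each other across the ring. C9 carries H9 and C5 carries H5, and each of these carbons also carries one hydrogen that stays on it. In the drawing H9-C9 and C5-H5 break and H9-H5 forms. On the right of the arrow the six-membered ring has become an arene that keeps both groups, and the two hydrogens leave as dihydrogen.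

From these structures alone the forecaster pictured one cyclic transition state. It reasoned that H9 and H5 would leave in one motion with no intermediate on the way. The forecaster expected both carbon-hydrogen bonds to stretch by roughly equal amounts as the two hydrogens joined. It argued that the barrier would come from stretching two carbon-hydrogen bonds, which it mistook for strong ones though they are doubly allylic and weak for carbon-hydrogen bonds, before the new bond and the arene had taken shape. The two ring substituents should change that barrier only a little. It thought the free energy barrier should stay close to the electronic one because the leaving hydrogens would still be bound at the top. At the transition state the forecaster expected both carbon-hydrogen bonds to be stretched past a normal bond and still unbroken. It expected H9-H5 to be drawn in close yet longer than in free dihydrogen. It concluded that the geometry would sit balanced between reactant and product, which would make the transition state central.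

That is as far as the drawing goes. The rest comes from the calculation. Energies are given in free energy (low modes after Grimme, 1 atm) at M06-2X/def2-TZVP//B3LYP-D3(BJ)/def2-SVP in the gas phase, unless something else is named, and a barrier is counted from the reactant at its lowest located minimum. For the step as a whole, the calculation arrives at a -12.6 kcal/mol reaction energy in free energy (low modes after Grimme, 1 atm) between the separate, relaxed molecules of the two sides at M06-2X/def2-TZVP//B3LYP-D3(BJ)/def2-SVP in the gas phase. The climb to the saddle point comes out as a barrier of 49.2 kcal/mol in free energy (low modes after Grimme, 1 atm) above the reactant at its lowest located minimum at M06-2X/def2-TZVP//B3LYP-D3(BJ)/def2-SVP in the gas phase. The blind forecast of 43.0 kcal/mol for the barrier in free energy (low modes after Grimme, 1 atm) above the reactant at its lowest located minimum at M06-2X/def2-TZVP//B3LYP-D3(BJ)/def2-SVP in the gas phase lies 6.2 kcal/mol under the calculated value.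

The saddle point itself carries a single imaginary frequency of 1493i cm-1. Take the two departing hydrogens next. At the saddle point the structure has H9-H5 at 1.04 Å at the transition state. The forecast of 1.02 Å for H9-H5 is 0.02 Å shorter than the calculated value and counts as a hit. The path ends with H9-H5 at 0.76 Å at the product end of the path.

Now the carbon side. The reactant has C5-H5 at 1.11 Å at the reactant end of the path. At the saddle point that bond stands as C5-H5 at 1.50 Å at the transition state. The forecast of 1.42 Å for C5-H5 is 0.08 Å shorter than the calculated value and counts as a hit. The bond on the opposite carbon starts as H9-C9 at 1.11 Å at the reactant end of the path, and the saddle point has H9-C9 at 1.51 Å at the transition state. H9-C9 at the transition state, 1.51 Å, and C5-H5, 1.50 Å, are about the same.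

Lengths say where the atoms sit. To see what bonding remains, turn to bond orders and charges: the charges are IAO charges and the bond orders are of Wiberg's kind, in the IAO basis, at B3LYP-D3(BJ)/def2-SVP. At the saddle point the three bonds of the drawing stand as H9-H5 with a bond order of 0.42 at the transition state, H9-C9 with a bond order of 0.46 and C5-H5 with a bond order of 0.47. The bond order of H9-C9 at the transition state, 0.46, and that of C5-H5, 0.47, are about the same. On the ring, the bonds next to C9 stand as C9-C7 with a bond order of 1.19 at the transition state and C9-C11 with a bond order of 1.19. The bonds next to C5 stand as C10-C5 with a bond order of 1.17 and C5-C3 with a bond order of 1.15. The two drawn double bonds stand as C7-C10 with a bond order of 1.67 and C3-C11 with a bond order of 1.59.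

The two hydrogens begin as H9 with a charge of 0.13 e at the reactant end of the path and H5 with a charge of 0.13 e. At the saddle point they stand as H9 with a charge of 0.01 e at the transition state and H5 with a charge of 0.03 e. Their carbons begin as C9 with a charge of -0.23 e at the reactant end of the path and C5 with a charge of -0.25 e. At the saddle point those carbons stand as C9 with a charge of -0.14 e at the transition state and C5 with a charge of -0.18 e.

Now the shape of the change. Along the path the bonds change in one stage, and along the path H9-C9 and C5-H5 change together. In terms of progress, H9-H5 has made 42% of its change in bond order at the transition state. For the bonds to carbon, H9-C9 has made 50% of its change in bond order, and C5-H5 has made 49% of its change in bond order. H9-C9 and C5-H5 are about equally far along at the transition state. The three forming and breaking bonds have made 47% of their change in bond order on average at the transition state. The blind forecast that the transition state would be central holds: this is a central transition state.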